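The ring to look at is the one that the reacting atoms form at the saddle point of `CC[C:7]#[C:5][CH2:9][O:8][C:4](C)=[CH2:1]>>CC[C:7]([CH2:1][C:4](C)=[O:8])=[C:5]=[CH2:9]`: six atoms, C1, C4, O8, C9, C5 and C7. As drawn, from left to right, this step is a propargyl Claisen-type [3,3]-sigmatropic rearrangement to an allene. What has to be known before any energy means something? Which bonds are at stake, to begin with. C1 is the methylene end of the carbon-carbon double bond, and C4 carries the methyl group and O8. O8 is joined to C9, and C9 to the alkyne carbon C5, whose partner C7 carries the ethyl group. C1-C7 forms and O8-C9 breaks. C4-O8 rises to a double bond, C1-C4 drops to a single bond and C9-C5 rises to a double bond. C5-C7 is drawn triple in the reactant and double in the product, in the allene made up of C9, C5 and C7.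

How high is the saddle point above the reactant, where does the product lie, and how much do those numbers depend on the level that is asked? Those questions stay open for now. Where do the structures themselves come from? The saddle point and the minima on both sides were optimised at B3LYP-D3(BJ)/def2-SVP in the gas phase, and each further level below is a single point on those structures. Unless something else is named, barriers are counted from the minimum at the reactant end of the path and given in electronic energy, in the gas phase, at B3LYP-D3(BJ)/def2-SVP.

Start with the geometry's own level: what does it give? The calculation has a 24.5 kcal/mol barrier in electronic energy above the minimum at the reactant end of the path at B3LYP-D3(BJ)/def2-SVP in the gas phase. The step as a whole comes with a reaction energy that comes to -24.5 kcal/mol in electronic energy between the minima at the two ends of the path at B3LYP-D3(BJ)/def2-SVP in the gas phase.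

A sceptic changes one name at a time. Which barrier comes with the first change? On those geometries, the answer is a 27.7 kcal/mol barrier in electronic energy above the minimum at the reactant end of the path at B3LYP/def2-SVP//B3LYP-D3(BJ)/def2-SVP in the gas phase. And the step as a whole? It carries a reaction energy that comes to -22.5 kcal/mol in electronic energy between the minima at the two ends of the path at B3LYP/def2-SVP//B3LYP-D3(BJ)/def2-SVP in the gas phase. How does that barrier stand against the geometry's own level? With B3LYP-D3(BJ)/def2-SVP as the reference, B3LYP/def2-SVP//B3LYP-D3(BJ)/def2-SVP gives a barrier, counted from the minimum at the reactant end of the path, that is 3.2 kcal/mol higher, in electronic energy in the gas phase.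

Now the basis set is what changes. What barrier stands there? We get a 22.3 kcal/mol barrier in electronic energy above the minimum at the reactant end of the path at B3LYP-D3(BJ)/6-31G(d)//B3LYP-D3(BJ)/def2-SVP in the gas phase. For the whole step, next comes a reaction energy that comes to -25.6 kcal/mol in electronic energy between the minima at the two ends of the path at B3LYP-D3(BJ)/6-31G(d)//B3LYP-D3(BJ)/def2-SVP in the gas phase. And the shift? With B3LYP-D3(BJ)/def2-SVP as the reference, B3LYP-D3(BJ)/6-31G(d)//B3LYP-D3(BJ)/def2-SVP gives a barrier, counted from the minimum at the reactant end of the path, that is 2.2 kcal/mol lower, in electronic energy in the gas phase.

A further basis set remains to be tried. What barrier does this one give? On the same geometries, it brings a 23.6 kcal/mol barrier in electronic energy above the minimum at the reactant end of the path at B3LYP-D3(BJ)/def2-TZVP//B3LYP-D3(BJ)/def2-SVP in the gas phase. The whole step stands at a reaction energy that comes to -24.4 kcal/mol in electronic energy between the minima at the two ends of the path at B3LYP-D3(BJ)/def2-TZVP//B3LYP-D3(BJ)/def2-SVP in the gas phase. What of the shift here? With B3LYP-D3(BJ)/def2-SVP as the reference, B3LYP-D3(BJ)/def2-TZVP//B3LYP-D3(BJ)/def2-SVP moves the barrier, counted from the minimum at the reactant end of the path, by no more than 0.9 kcal/mol, in electronic energy in the gas phase: the two values count as about the same.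

One more name stands open. What barrier belongs to it? The computed value is a 25.1 kcal/mol barrier in electronic energy above the minimum at the reactant end of the path at PBE0-D3(BJ)/def2-TZVP//B3LYP-D3(BJ)/def2-SVP in the gas phase. For the whole step there is a reaction energy that comes to -25.0 kcal/mol in electronic energy between the minima at the two ends of the path at PBE0-D3(BJ)/def2-TZVP//B3LYP-D3(BJ)/def2-SVP in the gas phase. And against the geometry's own level? With B3LYP-D3(BJ)/def2-SVP as the reference, PBE0-D3(BJ)/def2-TZVP//B3LYP-D3(BJ)/def2-SVP moves the barrier, counted from the minimum at the reactant end of the path, by no more than 0.6 kcal/mol, in electronic energy in the gas phase: the two values count as about the same.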